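Class, how far along is the new carbon-carbon bond by the time this molecule reaches its transition state? Here is the step as drawn: `CO[C:3](=[CH2:9])[CH-:2][N+:4](c1cccc(Cl)c1)=[CH2:8]>>CO[C:3]1=[CH:2][N:4](c2cccc(Cl)c2)[CH2:8][CH2:9]1`.

As drawn, from left to right, this step is a 1,5-electrocyclisation of a C-vinyl azomethine ylide.

Read the left side with me. What sits on the reacting chain? C3 carries the methoxy group and is doubly bonded to the methylene carbon C9. C2 is the carbon with the formal negative charge. N4 has the formal positive charge, bears a chlorophenyl ring with its chlorine in the meta position, and is doubly bonded to the methylene carbon C8.

Now compare the right side. What has to change? C8-C9 forms. The product contains a five-membered ring with one nitrogen in it. C2-C3 rises to a double bond, N4-C8 drops to a single bond, and C3-C9 drops to a single bond.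

That leaves you with some open questions. How long is the forming bond at the transition state? Where does that structure lie between the two ends of the step? How high is the climb, and where does it finish?

Start with the forming bond. The optimised structure has C8-C9 measuring 2.53 Å at the transition state, and the ring has C8-C9 measuring 1.55 Å at the product end of the path.

By bond order is meant the Wiberg bond order in the IAO basis, by charge the IAO charge, at B3LYP-D3(BJ)/def2-SVP. In these terms you find a bond order of 0.39 for C8-C9 at the transition state. How far is that along the way? C8-C9 has covered 28% of the way to its product bond order. And the neighbouring bonds? The same structure has a bond order of 1.40 for C2-C3, a bond order of 1.30 for N4-C8 and a bond order of 1.41 for C3-C9. This is an early transition state, and along the path the bonds change in one stage.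

Now look at the two ends of the new bond. Does the charge on either one move on the way up? The calculation has C8 with a charge of -0.34 e at the reactant end of the path and C8 with a charge of -0.25 e at the transition state. At the other end you read C9 with a charge of -0.39 e at the reactant end of the path and C9 with a charge of -0.38 e at the transition state.

So, how high is the climb? Unless the sentence names something else, read every energy as electronic energy at ωB97M-V/def2-TZVP on geometries from B3LYP-D3(BJ)/def2-SVP in the gas phase and every barrier as measured from the reactant at its lowest located minimum. The calculation gives an 8.9 kcal/mol barrier in electronic energy above the reactant at its lowest located minimum at ωB97M-V/def2-TZVP//B3LYP-D3(BJ)/def2-SVP in the gas phase.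

What happens in a polar continuum? The barrier, counted from the reactant at its lowest located minimum, falls by 1.6 kcal/mol on the way from the gas phase into the SMD (solvation model based on density) continuum model of acetonitrile, at B3LYP-D3(BJ)/def2-SVP, in electronic energy.

And where does the step finish? It finishes with a reaction energy that comes to -48.5 kcal/mol in electronic energy between the reactant and the product, each at its lowest located minimum at ωB97M-V/def2-TZVP//B3LYP-D3(BJ)/def2-SVP in the gas phase.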